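`CC(C)[C:5]1=[C:2](Cl)[C:3](=[O:1])[C:7](=[O:8])[O:4]1>>CC(C)[C:5]([C:2](Cl)=[C:3]=[O:1])=[O:4].[C-:7]#[O+:8]`

`CC(=O)N(C)[C:5]1=[C:2](Cl)[C:3](=[O:1])[C:7](=[O:8])[O:4]1>>CC(=O)N(C)[C:5]([C:2](Cl)=[C:3]=[O:1])=[O:4].[C-:7]#[O+:8]`

Each of the two reactions drawn here, read from left to right, is a loss of carbon monoxide from a furan-2,3-dione to an alpha-oxoketene.

Same in both: a five-membered ring with one oxygen, two adjacent carbonyl groups and a chlorine on a ring carbon. In the isopropyl member and the acetyl(methyl)amino member alike, the ring runs O4, C5, C2, C3, C7 and back to O4. C2-C5 is drawn as the ring double bond, C2 carries the chlorine, C3 carries O1 as a ketone carbonyl, and C7 carries O8 and is bonded to O4. Two bonds break, O4-C7 and C7-C3, and none forms. As drawn, O4-C5 rises to a double bond, C2-C5 drops to a single bond, C3-C2 rises to a double bond and C7-O8 rises to a triple bond.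

The one change is the group on C5. The isopropyl member has an isopropyl group there, joined through its central carbon. The acetyl(methyl)amino member has a nitrogen there, which bears a methyl group and an acetyl group. C5 belongs to neither broken bond; it is bonded to O4, an end of O4-C7.

C7 and O8 end up as carbon monoxide. The other product is an open-chain alpha-oxoketene: C5 is now a carbonyl carbon bearing O4 and the group, bonded to C2, with C2, C3 and O1 as the ketene unit and chlorine still on C2.

A gap is called only where it is larger than 1.0 kcal/mol; for either member a barrier is the height above the reactant at its lowest located minimum; the kind of energy and the level stay the same throughout: electronic energy, at B3LYP-D3(BJ)/def2-SVP; each structure is the one optimised in the gas phase, with the solvent model added by a single-point calculation. In the gas phase, the isopropyl member has a barrier of 30.7 kcal/mol and the acetyl(methyl)amino member one of 28.3 kcal/mol: the acetyl(methyl)amino member has the lower barrier, by 2.4 kcal/mol. The barriers in a conductor-like polarizable continuum model of toluene are 32.6 kcal/mol for the isopropyl member and 30.2 kcal/mol for the acetyl(methyl)amino member; between the two lies a gap of 2.4 kcal/mol, the acetyl(methyl)amino member being the lower. From the gas phase to the conductor-like model of toluene the isopropyl member's barrier moves by +1.9 kcal/mol and the acetyl(methyl)amino member's by +1.9 kcal/mol: taken as the acetyl(methyl)amino member's barrier less the isopropyl member's, the gap is -2.4 kcal/mol before the change and after, the same to the tenth. Taking the counted pairs of the class together, 345 pairs of 238 reactions, a gap moves by 0.2 kcal/mol in the median where a barrier moves by 1.6 kcal/mol (sizes alone), and by 0.5 kcal/mol or less in eight pairs of ten; of the 196 pairs whose gap is called in the gas phase, the order in the conductor-like model of toluene is the same in 185, the reverse in none and too close to call in 11; this pair is among those counted. When a further pair of the class is taken up, the gap in the conductor-like model of toluene is usually found within 0.5 kcal/mol of the gap in the gas phase; a single barrier is another matter: its median move, 1.6 kcal/mol, is at least twice the gap's, 0.2 kcal/mol; these numbers are on the change of medium alone, not on how true the continuum model is. For this pair the gap's move is 0.0 kcal/mol: within the 0.5 kcal/mol that covers eight cases of ten; the pair's order holds: the acetyl(methyl)amino member has the lower barrier in the gas phase and in the conductor-like model of toluene.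

How often such an estimate holds was counted on some computed cases of the class; for further cases it may hold less often.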